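`O[c:3]1[cH:7][cH:5][c:1]([NH2:9])[nH:6]1`

Before any energy is quoted, what has to happen to the bonds? One bond, C1-N6, breaks, and the drawn structures show no new bond between atoms that were apart. The starting compound `[NH2:9][c:1]1[cH:5][cH:7][c:3](O)[nH:6]1` is a ring of five atoms, N6, C1, C5, C7 and C3, with an amino group N9 on C1 and a hydroxyl group on C3. Once the ring is cut open, the product `[H]/[N:6]=[C:3](O)/[CH:7]=[CH:5]\[C-:1]=[NH2+:9]` is a chain. In it N9-C1 rises to a double bond, with a positive formal charge drawn on N9 and a negative one on C1. At the other end C3-N6 rises to a double bond, and N6 keeps its hydrogen. In the whole labelled form the step is `O[c:3]1[cH:7][cH:5][c:1]([NH2:9])[nH:6]1>>[H]/[N:6]=[C:3](O)/[CH:7]=[CH:5]\[C-:1]=[NH2+:9]`. At the saddle point the reacting atoms form a ring of five atoms.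

The geometries of the saddle point and of the minima on both sides were optimised at B3LYP-D3(BJ)/def2-SVP in the gas phase. Every other level named below is a single point on those geometries.

What must a sceptic know before trusting a barrier for this ring opening? How high is it, and by how much does the figure move when the level changes? How much of it hangs on the dispersion term? A convention comes before any figure: what follows is electronic energy at B3LYP-D3(BJ)/def2-SVP in the gas phase wherever nothing else is named, with each barrier counted from the minimum at the reactant end of the path.

Take the dispersion term as the opening check, the same functional and basis set with and without it. The calculation gives a plain answer: at B3LYP-D3(BJ)/def2-SVP, in electronic energy, the D3(BJ) dispersion term moves the barrier, counted from the minimum at the reactant end of the path, by 0.0 kcal/mol, which counts as about the same.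

Next comes the change of both functional and basis set. Here the calculation finds that, set against B3LYP-D3(BJ)/def2-SVP, M06-2X/def2-TZVP//B3LYP-D3(BJ)/def2-SVP raises the barrier, counted from the minimum at the reactant end of the path, by 2.1 kcal/mol, both in electronic energy in the gas phase.

With the shifts on record, how high are the barriers themselves? The calculation gives them in turn: on the geometries optimised at B3LYP-D3(BJ)/def2-SVP, the saddle point's and those of the minima on both sides, the barrier in electronic energy above the minimum at the reactant end of the path in the gas phase comes to 49.4 kcal/mol at B3LYP-D3(BJ)/def2-SVP, 49.4 kcal/mol at B3LYP/def2-SVP and 51.5 kcal/mol at M06-2X/def2-TZVP.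

And where does the open chain lie relative to the ring? At the geometry's own level the calculation gives a reaction energy in electronic energy between the minima at the two ends of the path at B3LYP-D3(BJ)/def2-SVP in the gas phase that comes to 47.0 kcal/mol. With the dispersion term left out it gives a reaction energy in electronic energy between the minima at the two ends of the path at B3LYP/def2-SVP//B3LYP-D3(BJ)/def2-SVP in the gas phase that comes to 47.4 kcal/mol. For the third level it gives a reaction energy in electronic energy between the minima at the two ends of the path at M06-2X/def2-TZVP//B3LYP-D3(BJ)/def2-SVP in the gas phase that comes to 52.2 kcal/mol.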